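I have two computed barriers for one step: what separates them, and what do I allow for on a next step of its class?

Start with what is drawn, `C1CC([C@H:8]2[CH:6]=[CH:1][CH2:7][N:5]=[N:4]2)C1>>C1CC(/[CH:8]=[CH:6]\[CH:1]=[CH2:7])C1.[N:4]#[N:5]`, and with the groups at the reacting atoms: C8 carries a cyclobutyl group and one hydrogen, and C7 is a methylene carbon with two hydrogens. As drawn, from left to right, this step is a retro-Diels-Alder loss of dinitrogen from a 3,6-dihydropyridazine to a diene.

The reactant is a six-membered ring made up of C8, C6, C1, C7, N5 and N4. C8 is a stereocentre as drawn. Inside the ring, C6 and C1 are joined by a double bond and each bears one hydrogen, and N5 and N4 are joined by a second double bond. C8 and C7 are the two saturated carbons of the ring, and each is bonded to one nitrogen: C8 to N4, and C7 to N5. The four-membered ring of the cyclobutyl group is the same on both sides of the arrow, and the group stays on C8.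

Two bonds break: C8-N4 and C7-N5. Both nitrogens leave the ring as one molecule, `[N:4]#[N:5]`, in which N5-N4 rises to a triple bond. C6-C1 drops to a single bond, while C8-C6 and C1-C7 each rise to a double bond. What remains is the open-chain diene `[CH2:7]=[CH:1]/[CH:6]=[CH:8]\C1CCC1`. In it, C8 bears the cyclobutyl group and one hydrogen, C7 is a terminal methylene carbon, and the C8-C6 double bond is drawn with the cyclobutyl group and C1 on the same side.

Barriers from the reactant at its lowest located minimum, in electronic energy, in the gas phase, on geometries optimised at B3LYP-D3(BJ)/def2-SVP. The barrier of this step: 11.9 kcal/mol at B3LYP-D3(BJ)/def2-SVP; 9.9 kcal/mol at B3LYP-D3(BJ)/def2-TZVP; the move, -2.0 kcal/mol. Among the 326 steps of its class computed alike the median move is -1.7 kcal/mol; between -2.0 kcal/mol and -1.2 kcal/mol lie eight of ten: this step lies at the lower edge of that span. The barrier at B3LYP-D3(BJ)/def2-SVP with the class's median added came within 0.5 kcal/mol of the barrier at B3LYP-D3(BJ)/def2-TZVP in eight of ten or more of these steps: allow for as much on a next step of the class. On this step itself 11.9 kcal/mol with the median added gives 10.2 kcal/mol, 0.3 kcal/mol from the 9.9 kcal/mol at B3LYP-D3(BJ)/def2-TZVP: within that allowance.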